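In `O=[C:6]1[CH:9]=[C:2](OC(F)(F)F)[C@H:5]1F>>O=[C:6]=[CH:9]/[C:2](OC(F)(F)F)=[CH:5]\F`, the four-membered ring is made of the carbonyl carbon C6, the ring carbon C9 with its hydrogen, C2 with its trifluoromethoxy group, and C5 with a fluorine and a hydrogen. C5 is bonded to both C6 and C2. On the right-hand side the ring is gone: C6-C5 breaks, C6-C9 rises to a double bond, C2-C5 rises to a double bond, and C9-C2 drops to a single bond. As drawn, from left to right, this step is an electrocyclic ring opening of a cyclobutenone to a vinylketene.

How high is the saddle point of this step, and what reaction energy goes with it? The level is B3LYP-D3(BJ)/def2-SVP in the gas phase and the energies are given in electronic energy, unless something else is named; a barrier is counted from the reactant at its lowest located minimum. The saddle point and the minima on both sides were optimised at this level. The calculation finds a 30.5 kcal/mol barrier in electronic energy above the reactant at its lowest located minimum at B3LYP-D3(BJ)/def2-SVP in the gas phase. Between the two sides stands a reaction energy of -2.7 kcal/mol in electronic energy between the separate, relaxed molecules of the two sides at B3LYP-D3(BJ)/def2-SVP in the gas phase.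

Every other level is a single point on those optimised structures. What does B3LYP/def2-SVP, with the same basis set, give for them? The step carries a 31.1 kcal/mol barrier in electronic energy above the reactant at its lowest located minimum at B3LYP/def2-SVP//B3LYP-D3(BJ)/def2-SVP in the gas phase. With it comes a reaction energy of -2.1 kcal/mol in electronic energy between the separate, relaxed molecules of the two sides at B3LYP/def2-SVP//B3LYP-D3(BJ)/def2-SVP in the gas phase. Set against B3LYP-D3(BJ)/def2-SVP, B3LYP/def2-SVP//B3LYP-D3(BJ)/def2-SVP moves the barrier, counted from the reactant at its lowest located minimum, by 0.6 kcal/mol, which counts as about the same, both in electronic energy in the gas phase.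

And with the basis set changed, at B3LYP-D3(BJ)/def2-TZVP? Here the barrier is given as a 30.0 kcal/mol barrier in electronic energy above the reactant at its lowest located minimum at B3LYP-D3(BJ)/def2-TZVP//B3LYP-D3(BJ)/def2-SVP in the gas phase. The two sides are separated by a reaction energy of -2.5 kcal/mol in electronic energy between the separate, relaxed molecules of the two sides at B3LYP-D3(BJ)/def2-TZVP//B3LYP-D3(BJ)/def2-SVP in the gas phase. Set against B3LYP-D3(BJ)/def2-SVP, B3LYP-D3(BJ)/def2-TZVP//B3LYP-D3(BJ)/def2-SVP moves the barrier, counted from the reactant at its lowest located minimum, by 0.5 kcal/mol, which counts as about the same, both in electronic energy in the gas phase.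

Two further levels use that same basis set with other functionals. What does PBE0-D3(BJ)/def2-TZVP give? The step carries a 33.3 kcal/mol barrier in electronic energy above the reactant at its lowest located minimum at PBE0-D3(BJ)/def2-TZVP//B3LYP-D3(BJ)/def2-SVP in the gas phase, and its two sides show a reaction energy of 3.4 kcal/mol in electronic energy between the separate, relaxed molecules of the two sides at PBE0-D3(BJ)/def2-TZVP//B3LYP-D3(BJ)/def2-SVP in the gas phase. Set against B3LYP-D3(BJ)/def2-SVP, PBE0-D3(BJ)/def2-TZVP//B3LYP-D3(BJ)/def2-SVP raises the barrier, counted from the reactant at its lowest located minimum, by 2.8 kcal/mol, both in electronic energy in the gas phase.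

What of ωB97M-V/def2-TZVP? The calculation now arrives at a 34.5 kcal/mol barrier in electronic energy above the reactant at its lowest located minimum at ωB97M-V/def2-TZVP//B3LYP-D3(BJ)/def2-SVP in the gas phase. Beside it stands a reaction energy of 1.6 kcal/mol in electronic energy between the separate, relaxed molecules of the two sides at ωB97M-V/def2-TZVP//B3LYP-D3(BJ)/def2-SVP in the gas phase. Set against B3LYP-D3(BJ)/def2-SVP, ωB97M-V/def2-TZVP//B3LYP-D3(BJ)/def2-SVP raises the barrier, counted from the reactant at its lowest located minimum, by 4.1 kcal/mol, both in electronic energy in the gas phase.

One level remains, with a functional and a basis set of its own. What does it give for this saddle point? The barrier comes out as a 34.5 kcal/mol barrier in electronic energy above the reactant at its lowest located minimum at M06-2X/6-31G(d)//B3LYP-D3(BJ)/def2-SVP in the gas phase. The two sides are separated by a reaction energy of 0.5 kcal/mol in electronic energy between the separate, relaxed molecules of the two sides at M06-2X/6-31G(d)//B3LYP-D3(BJ)/def2-SVP in the gas phase. Set against B3LYP-D3(BJ)/def2-SVP, M06-2X/6-31G(d)//B3LYP-D3(BJ)/def2-SVP raises the barrier, counted from the reactant at its lowest located minimum, by 4.0 kcal/mol, both in electronic energy in the gas phase.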